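Take nothing on trust, and start from the drawing: `O=c1o[cH:9][cH:7][cH:6][cH:4]1.C[C:8]#[C:3]C=O>>C[C:8]1=[C:3](C=O)[C@@H:9]2OC(=O)[C@H:4]1[CH:6]=[CH:7]2`. What sits on the reacting atoms? C9 carries the ring oxygen, and C4 stands next to the carbonyl carbon of the ring. C6 and C7 lie between C4 and C9, so these four carbons run in a row. In the other partner, C8 bears a methyl group, C3 bears an aldehyde group, and a triple bond joins the two. Two bonds form: C4-C8 and C9-C3. The product side can be read as well. C8 keeps its methyl group, C3 keeps its aldehyde group, and a double bond joins them in the new ring. C9 stays bonded to the ring oxygen and C4 to the carbonyl carbon, so that oxygen and carbonyl form a bridge.

As drawn, from left to right, this step is a Diels-Alder reaction of a 2-pyrone with an alkyne.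

The forecaster reasoned that the aldehyde group on C3 would draw density out of the triple bond and leave C8 as the electrophilic site. It reasoned that the ring oxygen on C9 would push density toward C4 and make C9 the poorer donor. C4-C8 should therefore change before C9-C3. The forecaster expected both bonds to close in one stage, with no intermediate between them. The transition state should be central on the path. The forecaster argued that the lost delocalization of the ring and the stiff alkyne would raise the barrier. It argued that the aldehyde group and the orbital match would lower it.

Now to the calculation itself. Barriers are counted from the complex of the two partners; unless something else is named they are given in electronic energy, in the gas phase, at B3LYP-D3(BJ)/def2-SVP. The bond orders are of Wiberg's kind, in the IAO basis.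

Where does the transition state lie? The transition state comes at 43% of the stretch of the path in which the bonds change. What do C4-C8 and C9-C3 look like at that point? At 43% of the stretch of the path in which the bonds change the electronic energy at B3LYP-D3(BJ)/def2-SVP in the gas phase is 28.0 kcal/mol above the complex of the two partners, with C4-C8 at 2.16 Å (bond order 0.37), C9-C3 at 2.23 Å (0.32). What of that position? The blind forecast that the transition state would be central does not hold: judged by how far the bond changes have come at the transition state, 35% on average (under 40% early, over 60% late), the transition state is early; the per cent of the stretch says where it lies on the way, which is another measure.

How high is the barrier? The calculation gives a barrier of 29.1 kcal/mol in electronic energy above the complex of the two partners at ωB97M-V/def2-TZVP//B3LYP-D3(BJ)/def2-SVP in the gas phase. The path's own profile has a barrier of 28.0 kcal/mol in electronic energy above the complex of the two partners at B3LYP-D3(BJ)/def2-SVP in the gas phase. The blind forecast of 22.0 kcal/mol for the barrier in electronic energy above the complex of the two partners at B3LYP-D3(BJ)/def2-SVP in the gas phase was 6.0 kcal/mol too low.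

Is either new bond ahead at the transition state? C4-C8 and C9-C3 are about equally far along at the transition state. And over the whole stretch, do they change one after the other? C4-C8 reaches half of its change at 51% of the stretch of the path in which the bonds change, and C9-C3 reaches half of its change at 55% of that stretch. The blind forecast that C4-C8 would change before C9-C3 along the path stays open: the calculation does not settle it.

Next, the shape of the path. The forecast that the path would run in one stage holds: the path runs in one stage.

And C4-C8 and C9-C3 on the far side of the barrier? At 96% of the stretch of the path in which the bonds change the electronic energy at B3LYP-D3(BJ)/def2-SVP in the gas phase is 10.1 kcal/mol below the complex of the two partners, with C4-C8 at 1.60 Å (bond order 0.91), C9-C3 at 1.61 Å (0.91). At 96% of that stretch the path is not yet at its end: the energy there lies 20.5 kcal/mol above the minimum at the product end of the path. The calculation finds a reaction energy of -30.6 kcal/mol in electronic energy between the minima at the two ends of the path at B3LYP-D3(BJ)/def2-SVP in the gas phase.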